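How far can somebody get with this step from the structures alone, and what does the calculation add?

Let us begin with what the forecaster could see, and what it could not. It had the reaction as drawn, `CC(C)(C)O/[CH:4]=[CH:7]/[CH2:5][O:8][C:3](C)=[NH:2]>>CC(C)(C)O[C@H:4]([NH:2][C:3](C)=[O:8])[CH:7]=[CH2:5]`. It also had the list of changing bonds, the level and the medium. Every number of the calculation stayed hidden from it.

Read the left side slowly with me. A tert-butoxy group sits on C4, C4 carries a double bond to C7, and C7 is joined to C5. C5 is bonded to O8, and O8 is bonded to C3, which bears a methyl group and a double bond to N2. On the right side, N2 is bonded to C4, the tert-butoxy group still sits on C4, and C3 carries a double bond to O8. So N2-C4 forms and O8-C5 breaks. C3-O8 rises to a double bond and N2-C3 drops to a single bond. C5-C7 rises to a double bond and C7-C4 drops to a single bond. Keep these atoms in mind as one ring: N2, C3, O8, C5, C7 and C4.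

As drawn, from left to right, this step is a [3,3]-sigmatropic rearrangement of an allylic imidate to an amide (the Overman type).

Here is the forecaster's reasoning, told in the order it ran. The forecaster reasoned that trading a carbon-oxygen single bond and a carbon-nitrogen double bond for a stronger carbonyl and a carbon-nitrogen single bond should make the step strongly downhill. The forecaster concluded that the transition state of such a step would be early. The forecaster reasoned that the tert-butoxy group on C4 would stabilize positive charge on the allyl fragment by lone-pair donation. The forecaster expected O8-C5 to break somewhat ahead of the formation of N2-C4. The forecaster inferred that the nitrogen would have no need to come close before the barrier was crossed. The forecaster pictured a dissociative and ionic transition state with a long N2-C4 distance and a stretched O8-C5 bond. The forecaster judged that the same group would lower the barrier, and that the methyl group on C3 would offer no extra acceleration.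

Now we can open the calculation. The level is ωB97M-V/def2-TZVP//B3LYP-D3(BJ)/def2-SVP in the gas phase, the energies are given in electronic energy and a barrier is counted from the reactant at its lowest located minimum, unless something else is named. Take the two ends of the path. The step comes out with a -16.8 kcal/mol reaction energy between the reactant and the product, each at its lowest located minimum, in electronic energy at ωB97M-V/def2-TZVP//B3LYP-D3(BJ)/def2-SVP in the gas phase.

Next, a word on the surroundings of the molecule. The barrier, counted from the reactant at its lowest located minimum, moves by 0.3 kcal/mol on the way from the gas phase into the SMD (solvation model based on density) continuum model of acetonitrile, at B3LYP-D3(BJ)/def2-SVP, in electronic energy: the two values count as about the same. The barrier, counted from the reactant at its lowest located minimum, moves by 0.2 kcal/mol on the way from the gas phase into the SMD (solvation model based on density) continuum model of toluene, at B3LYP-D3(BJ)/def2-SVP, in electronic energy: the two values count as about the same.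

Now the climb itself. Level after level on the same structures (the saddle point and the minima on both sides, from B3LYP-D3(BJ)/def2-SVP), the barrier in electronic energy above the reactant at its lowest located minimum in the gas phase reads 31.6 kcal/mol at B3LYP-D3(BJ)/def2-SVP, 31.4 kcal/mol at B3LYP-D3(BJ)/6-31G(d), 40.7 kcal/mol at M06-2X/6-31G(d), 38.0 kcal/mol at ωB97X-D/def2-TZVP and 37.9 kcal/mol at ωB97M-V/def2-TZVP. The blind forecast of 24.0 kcal/mol for the barrier in electronic energy above the reactant at its lowest located minimum at ωB97M-V/def2-TZVP//B3LYP-D3(BJ)/def2-SVP in the gas phase was 13.9 kcal/mol too low.

Let us go to the saddle point, where the lengths belong. It has a single imaginary frequency of 381i cm-1, and the reacting atoms form a ring of six atoms, a chair. Keep the two readings of each bond side by side. For the forming bond the calculation has N2-C4 measuring 1.46 Å at the product end of the path and N2-C4 measuring 2.22 Å at the transition state. The forecast of 2.45 Å for N2-C4 was 0.23 Å too long. For the breaking bond the optimised structures have O8-C5 measuring 1.45 Å at the reactant end of the path and O8-C5 measuring 2.05 Å at the transition state. On this bond, the forecast of 2.15 Å for O8-C5 was 0.10 Å too long, which counts as a hit.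

Lengths are one measure, and bond orders are another. By bond order is meant the Wiberg bond order in the IAO basis, by charge the IAO charge, at B3LYP-D3(BJ)/def2-SVP. The saddle point has N2-C4 with a bond order of 0.27 at the transition state and O8-C5 with a bond order of 0.31. Now the other bonds of the ring, which the drawing also changes. Around the imidate end stand C3-O8 with a bond order of 1.39 and N2-C3 with a bond order of 1.52. The carbon chain has C5-C7 with a bond order of 1.52 and C7-C4 with a bond order of 1.33.

The charges come next, atom by atom. Two readings belong to the oxygen: a charge of -0.35 e on O8 at the reactant end of the path and a charge of -0.49 e on O8 at the transition state. Two belong to the nitrogen: a charge of -0.52 e on N2 at the reactant end of the path and a charge of -0.52 e on N2 at the transition state.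

That leaves the question of how far each bond has come along its own change. N2-C4 stands at 28% of its change in bond order. O8-C5 stands at 65% of its change in bond order. Along the path N2-C4 lags behind O8-C5. Along the path the bonds change in one stage. The motion at the saddle point speaks to this too: of the stretching of the two forming and breaking bonds in the imaginary mode, O8-C5 makes up 57%. The two forming and breaking bonds have made 47% of their change in bond order on average at the transition state. The blind forecast that the transition state would be early does not hold: this is a central transition state.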